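On seeing the two structures, the forecaster thought of a ring closure in which the diazo unit would add across the triple bond in a single event. The starting materials are `C[C:1](C#N)=[N+:7]=[N-:5]` and `[CH:4]#[C:6]C#N`, and the product is `C[C@:1]1(C#N)[N:7]=[N:5][CH:4]=[C:6]1C#N`, a five-membered ring with two adjacent nitrogen atoms. In it C1 still carries its methyl group and its cyano group. As drawn, C1-C6 forms and N5-C4 forms, C1-N7 drops to a single bond, and C6-C4 drops to a double bond.

The forecaster reasoned that the cyano group on C1 would pull electron density away from the diazo carbon. It reasoned that the diazo compound should therefore be a poorer donor than a plain diazoalkane. The forecaster judged the alkyne to be short of electrons as well, and it thought that C4 would be the carbon keenest to accept them. In this pairing C4 meets nitrogen, so the forecaster concluded that the best donor and acceptor match would go unused. It also expected the union of two substituted carbons at C1-C6 to cost something. On top of the electronic climb, the forecaster expected a further penalty for bringing two free molecules together in the gas phase. A barrier above that of a simple diazoalkane with an activated alkyne was what it expected.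

For the geometry, the forecaster argued that neither end of the diazo unit would have a strong advantage. It expected both new bonds to be stretched at the saddle point, with only a mild difference between them. It guessed that the carbon-carbon contact would be the shorter one and the nitrogen-carbon contact the longer. The forecaster pictured reactants that would still keep their own shapes, while it thought that charge would already be shifting. From this mix the forecaster inferred that the transition state should be central.

Now to the calculation, starting with names: partner A is `C[C:1](C#N)=[N+:7]=[N-:5]`, which bears C1, N5 and N7, and partner B is `[CH:4]#[C:6]C#N`, which bears C4 and C6. The reacting atoms form a ring of five atoms at the saddle point, and the path runs in one stage. The optimised saddle point has C1-C6 at 2.32 Å at the transition state. For this carbon-carbon distance, the forecast of 2.28 Å for C1-C6 was 0.04 Å too short, which counts as a hit. The other new contact comes out as N5-C4 at 2.14 Å. The forecast of 2.38 Å for N5-C4 was 0.24 Å too long. The guess that the carbon-carbon contact would be the shorter one does not hold. For scale, the finished ring shows C1-C6 at 1.52 Å at the product end of the path and N5-C4 at 1.43 Å.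

Lengths alone leave open how much bonding is in place, which calls for bond orders; by bond order is meant the Wiberg bond order in the IAO basis, by charge the IAO charge, at B3LYP-D3(BJ)/def2-SVP. On that measure, C1-C6 has covered 26% of the way to its product bond order at the transition state, and N5-C4 has covered 30% of the way to its product bond order. Over the pair, the two forming bonds have made 28% of their change in bond order on average. On where the saddle point lies along the path, the blind forecast that the transition state would be central does not hold: the transition state is early. Some charge has moved between the two molecules as well: partner A has given up 0.14 e of charge at the transition state.

What remains is the height of the climb. A word on conventions: the level is ωB97M-V/def2-TZVP//B3LYP-D3(BJ)/def2-SVP in the gas phase and the energies are given in free energy (harmonic, 1 M), unless something else is named; a barrier is counted from the separated molecules. Bending the molecules into shape has its price, and the electronic distortion energy of partner B at B3LYP-D3(BJ)/def2-SVP in the gas phase, 10.2 kcal/mol, is smaller than that of partner A, 18.0 kcal/mol. Set against this is an electronic interaction energy of -16.5 kcal/mol between the two distorted partners at the transition state at B3LYP-D3(BJ)/def2-SVP in the gas phase. The ring closure itself comes with a reaction energy in free energy (harmonic, 1 M) between the separate, relaxed molecules of the two sides at ωB97M-V/def2-TZVP//B3LYP-D3(BJ)/def2-SVP in the gas phase that comes to -36.3 kcal/mol. For the climb the computed result is a barrier of 24.9 kcal/mol in free energy (harmonic, 1 M) above the separated molecules at ωB97M-V/def2-TZVP//B3LYP-D3(BJ)/def2-SVP in the gas phase. Against that figure, the blind forecast of 27.0 kcal/mol for the barrier in free energy (harmonic, 1 M) above the separated molecules at ωB97M-V/def2-TZVP//B3LYP-D3(BJ)/def2-SVP in the gas phase was 2.1 kcal/mol too high.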